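Student: How high is the barrier when `CCN=[N+]=[N-]` adds to `CC1=CC1`, and how far does the number depend on the level at which it is evaluated?

Tutor: Let us begin with what the drawn structures tell us, using the labelled reaction `CC[N:2]=[N+:3]=[N-:1].C[C:6]1=[CH:9]C1>>CC[N:2]1[N:3]=[N:1][C@:6]2(C)C[C@H:9]12`. In the azide, N2 carries the ethyl group, N3 is the central nitrogen with the formal positive charge, and N1 is the terminal nitrogen with the formal negative charge. In the ring partner, C6 and C9 share the double bond of a three-membered carbon ring. C6 bears a methyl group, C9 bears only a hydrogen, and a methylene carbon joins them.

The product tells us which ends meet. N2-C9 forms, and N1-C6 forms. C9-C6 drops to a single bond, and so does N2-N3. At the saddle point the reacting atoms N2, N3, N1, C6 and C9 make up a ring of five atoms.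

The saddle point and the minima on both sides were optimised at B3LYP-D3(BJ)/def2-SVP in the gas phase. The two further levels are single points on those geometries. That leaves open questions. What does going to each of these levels do to the barrier? How high is the barrier at each of them? What does the reaction energy come to?

A convention comes before any energy: unless something else is named, an energy here is an electronic energy at B3LYP-D3(BJ)/def2-SVP in the gas phase, and a barrier is counted from the separated molecules.

Now the shifts, taking the levels one by one. For the addition across C6 and C9, in electronic energy in the gas phase, the change from B3LYP-D3(BJ)/def2-SVP to M06-2X/def2-TZVP//B3LYP-D3(BJ)/def2-SVP raises the barrier, counted from the separated molecules, by 7.6 kcal/mol. With the next level in turn, in electronic energy in the gas phase, the change from B3LYP-D3(BJ)/def2-SVP to ωB97X-D/def2-TZVP//B3LYP-D3(BJ)/def2-SVP raises the barrier, counted from the separated molecules, by 7.5 kcal/mol.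

With the shifts in hand we can look at the barriers themselves, in the same order of levels. For this saddle point, on the geometries optimised at B3LYP-D3(BJ)/def2-SVP, the saddle point's and those of the minima on both sides, the barrier in electronic energy above the separated molecules in the gas phase comes to 10.5 kcal/mol at B3LYP-D3(BJ)/def2-SVP, 18.2 kcal/mol at M06-2X/def2-TZVP and 18.0 kcal/mol at ωB97X-D/def2-TZVP.

The reaction energies remain, and they get a paragraph of their own. At the geometry's own level the calculation finds a -52.6 kcal/mol reaction energy in electronic energy between the separate, relaxed molecules of the two sides at B3LYP-D3(BJ)/def2-SVP in the gas phase. The first single point yields a -51.0 kcal/mol reaction energy in electronic energy between the separate, relaxed molecules of the two sides at M06-2X/def2-TZVP//B3LYP-D3(BJ)/def2-SVP in the gas phase. The second single point yields a -53.0 kcal/mol reaction energy in electronic energy between the separate, relaxed molecules of the two sides at ωB97X-D/def2-TZVP//B3LYP-D3(BJ)/def2-SVP in the gas phase.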